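`Fc1c(F)c(F)c([C:4]([CH:5]=[C:6]=[O:9])=[O:8])c(F)c1F.CO[C:10]#[CH:7]`

How much does one group on C4 matter to the ring-forming step in front of you? Start with the pentafluorophenyl member: `Fc1c(F)c(F)c([C:4]([CH:5]=[C:6]=[O:9])=[O:8])c(F)c1F.CO[C:10]#[CH:7]>>CO[c:10]1[o:8][c:4](-c2c(F)c(F)c(F)c(F)c2F)[cH:5][c:6](=[O:9])[cH:7]1`. Read the labels with me. Two new bonds form, O8-C10 and C6-C7, and these two bonds join the chain of the one molecule to both carbons of the alkyne. Now swap the group and look at the isobutyl member: `CC(C)C[C:4](=[O:8])[CH:5]=[C:6]=[O:9].CO[C:10]#[CH:7]>>CO[c:10]1[o:8][c:4](CC(C)C)[cH:5][c:6](=[O:9])[cH:7]1`. The alkyne is untouched, and the chain from O8 through C4 and C5 to C6 is untouched too. Only the group on C4 differs.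

Where exactly does that group sit? It sits on C4 itself. C4 takes no new bond, yet its own two bonds in the chain, O8-C4 and C4-C5, both change order (as do C5-C6 and the alkyne's C7-C10), and its neighbour O8 takes up one of the new bonds. So three questions are open. Does the barrier respond to this swap? What happens at each new bond? And does the step end in a different place?

Take the barrier. Energies are given in electronic energy at ωB97M-V/def2-TZVP//B3LYP-D3(BJ)/def2-SVP in the gas phase, unless something else is named, and a barrier is counted from the separated molecules. On that footing, going from the pentafluorophenyl member to the isobutyl member raises the barrier in electronic energy above the separated molecules at ωB97M-V/def2-TZVP//B3LYP-D3(BJ)/def2-SVP in the gas phase by 2.8 kcal/mol, from 7.7 kcal/mol to 10.5 kcal/mol.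

Now turn to the two transition states. The group stands right beside O8. The bond to ask about now is O8-C10. How long is it? O8-C10 at the transition state of the pentafluorophenyl member, 2.68 Å, is longer than that bond at the transition state of the isobutyl member, 2.63 Å. And the other new bond, at the opposite end of the chain? C6-C7 at the transition state of the pentafluorophenyl member, 2.15 Å, is longer than that bond at the transition state of the isobutyl member, 2.11 Å.

How far has each bond come within its own member? Keep in mind that bond orders are Wiberg bond orders in the IAO basis, at B3LYP-D3(BJ)/def2-SVP. At the transition state of the pentafluorophenyl member, O8-C10 is less advanced than C6-C7, and C6-C7 is further along than O8-C10 at the transition state of the isobutyl member. Set the two members side by side, and the two members are about the same in the share of its change in bond order that O8-C10 has made and the share of its change in bond order that C6-C7 has made, all at the transition state. As for the position on the path, the transition state is early in both members.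

Where does the step end? Compare the two products. The reaction energy in electronic energy between the separate, relaxed molecules of the two sides at ωB97M-V/def2-TZVP//B3LYP-D3(BJ)/def2-SVP in the gas phase for the pentafluorophenyl member, -71.3 kcal/mol, and that for the isobutyl member, -70.4 kcal/mol, are about the same.

One last look, at the method that produced the geometries: what does it give you for the barriers? There, the barrier in electronic energy above the separated molecules at B3LYP-D3(BJ)/def2-SVP in the gas phase for the pentafluorophenyl member, 1.2 kcal/mol, is lower than that for the isobutyl member, 3.4 kcal/mol.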